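Put yourself in the forecaster's seat, with nothing but two drawings: `C=CC` and `O=C(O)C(O)O` on one side, `O=CO` and `CC(C)C(=O)O` on the other. Its first thought was about cost. The forecaster reasoned that a carbon-carbon single bond has to be given up, and that a carboxyl carbon has to attach itself to a plain alkene. It thought that such an alkene would be a poor partner for this, and that nothing around would be there to stabilise charge. A demanding climb was therefore expected. The forecaster thought that two things should ease it. It reasoned that a hydrogen arriving at the terminal alkene carbon would leave positive character on the inner carbon, where a methyl group should support it. It also thought that the second hydroxyl group next to the emerging carbonyl should help to push electrons.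

What about the geometry? The forecaster pictured the hydrogen shifted a good deal toward carbon, so that its bond to oxygen should be stretched. It expected the new carbon-carbon contact to be long, because the carboxyl group was thought to be the slower mover. And the overall look? The forecaster judged the hydrogen to be partly handed over and the heavy atoms partly reorganised, and it concluded that the transition state should be central.

Before any numbers, read the labelled drawing with me: `C[CH:9]=[CH2:8].O=[C:4](O)[CH:5](O)[OH:6]>>O[CH:5]=[O:6].C[CH:9]([C:4](=O)O)[CH3:8]`. C8-H6 forms and C9-C4 forms. H6-O6 breaks and C4-C5 breaks. C5-O6 rises to a double bond, and C9-C8 drops to a single bond. The reacting atoms form a ring of six atoms at the transition state.

The RGD1 data set reports no path followed from this saddle point at a DFT level; it assigned the saddle point to this reaction with a trained classifier. The saddle point and the energies are the set's: electronic energies at B3LYP-D3/TZVP in the gas phase, each side as the set optimised it, each molecule on its own. Ours, at B3LYP-D3(BJ)/def2-SVP on the set's geometries, are the bond orders (Wiberg, IAO basis) and the IAO charges.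

How long is the contact between the carboxyl carbon and the alkene? The optimised saddle point has a C9-C4 distance of 2.20 Å at the transition state. On that length, the forecast of 2.20 Å for C9-C4 was exactly right, which counts as a hit. Its bond order tells you how much bonding goes with such a distance: the bond order of C9-C4 at the transition state, 0.32, is smaller than that of C8-H6, 0.59.

Now look at the hydrogen. You find an H6-O6 distance of 1.40 Å at the transition state, with a C8-H6 distance of 1.23 Å on its other side. The forecast of 1.30 Å for H6-O6 was 0.10 Å too short, which counts as a hit.

How far has each of the four bonds come? For the two bonds of the hydrogen, H6-O6 has made 66% of its change in bond order, and C8-H6 has made 61% of its change in bond order. For the two bonds of the carboxyl carbon, C4-C5 has made 42% of its change in bond order, and C9-C4 has made 33% of its change in bond order. The two bonds that only change their order show a C5-O6 bond order of 1.37 and a C9-C8 bond order of 1.31. Put as one figure for the ring, the bond orders yield a synchronicity of 0.83 at the transition state. And the mean: on average the four forming and breaking bonds stand at 51% of their change in bond order at the transition state. As to where that places the saddle point, the blind forecast that the transition state would be central holds: this is a central transition state.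

Only the energies remain. What separates the two sides? The calculation gives a reaction energy that comes to -26.6 kcal/mol. For the way back you have a reverse barrier above the separate products that comes to 79.1 kcal/mol. How high is the forward climb? The saddle point stands for a 52.5 kcal/mol barrier above the separate reactants. Here the blind forecast of 52.0 kcal/mol for the barrier was 0.5 kcal/mol too low, which counts as a hit. A second calculation, at the more reliable ωB97M-V/def2-TZVP//B3LYP-D3(BJ)/def2-SVP and with each molecule at its lowest located minimum, gives this step a forward barrier of 60.6 kcal/mol.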